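The diene `[CH2:3]=[CH:5][C:4](=[CH2:1])C` carries a methyl group on C4, one of its two inner carbons; the other inner carbon, C5, bears only hydrogen, and both ends, C1 and C3, are methylene groups. In the partner `[CH2:8]=[CH:6]C(=O)C(F)(F)F` the double bond C6-C8 has a methylene end at C8, while C6 is attached to a carbonyl group whose other side holds a trifluoromethyl group. With labels on the reacting atoms the step is written `C[C:4]([CH:5]=[CH2:3])=[CH2:1].O=C(C(F)(F)F)[CH:6]=[CH2:8]>>C[C:4]1=[CH:5][CH2:3][C@@H:6](C(=O)C(F)(F)F)[CH2:8][CH2:1]1`. Two bonds form: C3-C6 forms at the diene end next to C5, and C1-C8 forms at the diene end next to the methyl-bearing C4. In the drawn structures C3-C5 drops to a single bond, C4-C1 drops to a single bond and C6-C8 drops to a single bond, whereas C5-C4 rises to a double bond. The product `C[C:4]1=[CH:5][CH2:3][C@@H:6](C(=O)C(F)(F)F)[CH2:8][CH2:1]1` is a cyclohexene in which the trifluoroacetyl group stands on C6, a new stereocentre, and the methyl group stays on the olefinic carbon C4. At the saddle point the reacting atoms form a ring of six atoms, with the diene s-cis and the approach endo.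

The saddle point and the minima on both sides were optimised at B3LYP-D3(BJ)/def2-SVP in the gas phase, and every other level is a single point on those geometries. How high is the barrier at the level of the geometries, and what does each of the other levels make of the same stationary points? A convention is needed before any energy: barriers are counted from the separated molecules; unless something else is named they are given in electronic energy, in the gas phase, at B3LYP-D3(BJ)/def2-SVP. For the climb to the saddle point the calculation gives a barrier of 3.3 kcal/mol in electronic energy above the separated molecules at B3LYP-D3(BJ)/def2-SVP in the gas phase, and the whole step comes with a -47.1 kcal/mol reaction energy in electronic energy between the separate, relaxed molecules of the two sides at B3LYP-D3(BJ)/def2-SVP in the gas phase.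

What remains when the dispersion term is left out? On the same geometries the result is a barrier of 13.3 kcal/mol in electronic energy above the separated molecules at B3LYP/def2-SVP//B3LYP-D3(BJ)/def2-SVP in the gas phase. Put as a shift, at B3LYP-D3(BJ)/def2-SVP, in electronic energy, the D3(BJ) dispersion term lowers the barrier, counted from the separated molecules, by 10.0 kcal/mol. The reaction energy that goes with it is a -40.2 kcal/mol reaction energy in electronic energy between the separate, relaxed molecules of the two sides at B3LYP/def2-SVP//B3LYP-D3(BJ)/def2-SVP in the gas phase.

Next come the two levels built on the other functional, taken one basis set after the other. Computed on the same geometries is a barrier of 9.6 kcal/mol in electronic energy above the separated molecules at ωB97X-D/6-311+G(d,p)//B3LYP-D3(BJ)/def2-SVP in the gas phase. Against the level of the geometries, going from B3LYP-D3(BJ)/def2-SVP to ωB97X-D/6-311+G(d,p)//B3LYP-D3(BJ)/def2-SVP, in electronic energy in the gas phase, raises the barrier, counted from the separated molecules, by 6.3 kcal/mol. The step itself has here a -49.0 kcal/mol reaction energy in electronic energy between the separate, relaxed molecules of the two sides at ωB97X-D/6-311+G(d,p)//B3LYP-D3(BJ)/def2-SVP in the gas phase. The remaining level, again on those geometries, shows a barrier of 11.5 kcal/mol in electronic energy above the separated molecules at ωB97X-D/def2-TZVP//B3LYP-D3(BJ)/def2-SVP in the gas phase, beside a -47.4 kcal/mol reaction energy in electronic energy between the separate, relaxed molecules of the two sides at ωB97X-D/def2-TZVP//B3LYP-D3(BJ)/def2-SVP in the gas phase. For this last level, going from B3LYP-D3(BJ)/def2-SVP to ωB97X-D/def2-TZVP//B3LYP-D3(BJ)/def2-SVP, in electronic energy in the gas phase, raises the barrier, counted from the separated molecules, by 8.2 kcal/mol.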